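`FC(F)[C:8]#[N+:1][S-:2].COC[C:9](c1ncco1)=[O:3]>>COC[C@@:9]1(c2ncco2)[S:2][N:1]=[C:8](C(F)F)[O:3]1`

`[CH:8]#[N+:1][S-:2].COC[C:9](c1ncco1)=[O:3]>>COC[C@:9]1(c2ncco2)[S:2][N:1]=[CH:8][O:3]1`

Each of the two reactions drawn here, read from left to right, is a 1,3-dipolar cycloaddition of a nitrile sulfide to a carbonyl group.

The single change between the two structures is the group on C8: a difluoromethyl group in the difluoromethyl member, a hydrogen atom in the hydrogen member. In both members C8 is the carbon end of the nitrile sulfide, triply bonded to N1, which carries a formal positive charge, and N1 is bonded to S2, which carries a formal negative charge. The partner is one ketone throughout. Its carbonyl carbon C9, double-bonded to O3, bears a methoxymethyl group and an oxazole ring, attached through the ring carbon that stands between the ring oxygen and the ring nitrogen. Two bonds form in each reaction: C8-O3 and S2-C9. No bond is drawn as breaking. C8-N1 drops to a double bond, and O3-C9 drops to a single bond. The varied group thus stands directly on a reacting atom, C8, which gains the new bond to O3. Each product is a five-membered ring holding oxygen, nitrogen and sulfur. Around that ring, C9 is joined to S2, S2 to N1, N1 to C8 and C8 to O3, and O3 closes back onto C9. C9 is now a saturated carbon that keeps the methoxymethyl group and the oxazole ring, and C8 keeps the group that was varied, difluoromethyl or hydrogen.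

A gap is called only where it is larger than 1.0 kcal/mol; the geometries come from B3LYP-D3(BJ)/def2-SVP for both levels; both members' barriers are counted from the separated molecules; electronic energy and the gas phase apply to every barrier here. The difluoromethyl member comes to a barrier of 6.3 kcal/mol at M06-2X/def2-TZVP, the hydrogen member to one of 8.5 kcal/mol; the difluoromethyl member's is the lower by 2.2 kcal/mol. For the difluoromethyl member the barrier at ωB97M-V/def2-TZVP is 3.7 kcal/mol, for the hydrogen member it is 6.5 kcal/mol; between the two lies a gap of 2.8 kcal/mol, the difluoromethyl member being the lower. Between M06-2X/def2-TZVP and ωB97M-V/def2-TZVP the two barriers move by -2.6 kcal/mol (the difluoromethyl member) and -2.0 kcal/mol (the hydrogen member); with its sign, as the hydrogen member's barrier less the difluoromethyl member's, the gap reads +2.2 kcal/mol and then +2.8 kcal/mol: a move of 0.6 kcal/mol. For the 31 pairs counted in this class, which 31 reactions make up, the median size of a barrier's move is 1.9 kcal/mol, that of a gap's move 0.4 kcal/mol; 0.6 kcal/mol or less is the move of eight gaps in ten; the order that is called at M06-2X/def2-TZVP, in 25 pairs, stands at ωB97M-V/def2-TZVP in 25, is turned round in none and is too close to call in none; the count takes in this pair too. If a further pair of this class is in question, what the gap is at M06-2X/def2-TZVP serves as the estimate at ωB97M-V/def2-TZVP, and eight of ten stay within 0.6 kcal/mol of that; the barriers themselves move at least twice as far: 1.9 kcal/mol in the median against 0.4 kcal/mol; these numbers leave aside how near either level comes to the truth. With 0.6 kcal/mol, the move of this pair's gap lies within the allowance of 0.6 kcal/mol; the order of the two holds, with the difluoromethyl member the lower at M06-2X/def2-TZVP as at ωB97M-V/def2-TZVP.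

How often such an estimate holds was counted on some computed cases of the class; for further cases it may hold less often.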